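`[CH2:8]1[CH2:2][C:3]([F:7])([F:6])[CH2:5][CH2:9][CH:1]1[c:4]1[nH]c2c(cnc(c2)Nc2ccc(cn2)C(F)(F)F)n1`

The part that moves is the carbon ring C3-C5-C9-C1-C8-C2 of this molecule: `[CH2:8]1[CH2:2][C:3]([F:7])([F:6])[CH2:5][CH2:9][CH:1]1[c:4]1[nH]c2c(cnc(c2)Nc2ccc(cn2)C(F)(F)F)n1`. What happens here is a cyclohexane ring moving out of its chair. C3 carries the fluorines F6 and F7, and C1, across the ring from C3, carries C4, a carbon of the imidazole half of a fused heteroaromatic unit, which bears an amino link to a pyridine with a trifluoromethyl group. Start and end share one drawing, with every bond kept. Both geometries and energies are those of OrbMol v2, a neural network potential. F7 on C3 is axial, F6 on C3 is equatorial and C4 on C1 is axial in the starting chair. A chair with an axial group need not be the lower of the ring's two chairs.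

The forecaster took the bare carbon ring as the reference, where the crest on leaving the chair and the twist-boat beyond it have familiar costs, and then looked for features that shifted both values downward. The pair of fluorines on C3 came first: the forecaster reasoned that they opened the outer angle (a mistake, as geminal fluorines narrow that angle and open the one inside the ring), eased the torsional demands around C3 and, being small atoms, made eclipsing there cheaper than with hydrogens (also a mistaken argument, as fluorine is larger than hydrogen), which on that reasoning promised a little off the barrier if the crest placed C3 near the flattened section. The second feature weighed somewhat more: the start was read as the less favoured chair, with the flat fused group on C1 axial through C4, in gauche contact with C2 and C5 and crowded against the axial hydrogens on those carbons. Part of that strain was taken to be present from the start and to ease as the ring twisted, since C1 could carry its substituent toward an isoclinal or nearly equatorial position, which lowered both the crest and the end relative to the start. The forecaster also allowed that the flat group could rotate to keep its edge toward the ring, which held the axial penalty to a modest size. F7 was placed across the ring from C4 on the opposite face, where it added no direct clash and changed its dipole interactions with neighbouring carbon-hydrogen bonds only slightly. On these grounds the forecaster settled on a barrier somewhat under that of the bare ring and a twist-boat a little under its reference value too.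

The potential imitates ωB97M-V with def2-TZVPD. The two minima are a chair and a boat-like form. Gas-phase electronic energy is meant, counted from the starting minimum, except where stated. The ring makes a climb of 7.1 kcal/mol in electronic energy to the saddle point, and the same step carries a barrier of 7.7 kcal/mol in free energy at 298 K, Grimme's treatment of low modes. One initial conformer lies behind the barrier. Counted from the start, the final form is 1.7 kcal/mol higher in electronic energy. That leaves a return barrier of 5.4 kcal/mol in electronic energy. In free energy at 298 K, end minus start is 2.3 kcal/mol. The ring's puckering amplitude is 0.53 Å in the chair, 0.54 Å in the transition state and 0.72 Å in the boat-like form. Turning to the forecast, for the barrier in electronic energy the guess came to 9.3 kcal/mol, 2.2 kcal/mol too high. For the end minus the start in electronic energy the forecast was 4.2 kcal/mol, 2.5 kcal/mol too high. This is the first leg of a ring inversion; the way on to the other chair was not computed.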